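`COc1ccc([C:8](=[O:6])[SiH3:2])cc1`

Si2-O6 has to form and Si2-C8 has to break in this reaction: `COc1ccc([C:8](=[O:6])[SiH3:2])cc1>>COc1ccc([C:8][O:6][SiH3:2])cc1`. The step drawn here, read from left to right, is a 1,2-shift of silicon from carbon to oxygen in an acylsilane.

The reactant is one neutral molecule, and no second reagent is drawn. Its frame is a six-membered benzene ring with two groups on opposite ring carbons. One of these carbons carries a methoxy group, whose oxygen links the ring to a methyl group. The other carries the acyl carbon C8. C8 has three neighbours: the ring carbon, O6 through a double bond, and Si2. Si2 is a silicon atom with three hydrogens, and C8 is its fourth neighbour. O6 is bonded to C8 alone and has no bond to silicon in the reactant. The reacting atoms are C8, O6 and Si2, drawn as a chain with C8 in the middle.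

Si2-C8 breaks, Si2-O6 forms, and C8-O6 drops to a single bond. The three hydrogens remain on Si2, the methoxy group remains on its ring carbon, and the bond from C8 to the ring is drawn the same on both sides of the arrow. Reactant and product are isomers, with the same atoms on each side.

In the product, O6 links C8 and Si2, and the chain now has O6 in the middle. C8 bears two bonds, one to the ring and one to O6, and is drawn with no hydrogen and no charge, as a carbene carbon.

On geometries from B3LYP-D3(BJ)/def2-SVP throughout: electronic energies in the gas phase, with barriers from the reactant at its lowest located minimum. This step's barrier is 33.9 kcal/mol at B3LYP-D3(BJ)/def2-SVP and 27.2 kcal/mol at ωB97M-V/def2-TZVP: it moves by -6.7 kcal/mol. Among the 41 steps of its class computed alike the median move is -6.8 kcal/mol; between -7.7 kcal/mol and -6.7 kcal/mol lie eight of ten: this step lies at the upper edge of that span. The barrier at B3LYP-D3(BJ)/def2-SVP with the class's median added came within 0.9 kcal/mol of the barrier at ωB97M-V/def2-TZVP in eight of ten or more of these steps: allow for as much on a next step of the class. On this step itself 33.9 kcal/mol with the median added gives 27.1 kcal/mol, 0.1 kcal/mol from the 27.2 kcal/mol at ωB97M-V/def2-TZVP: within that allowance; taken as it is, the barrier at B3LYP-D3(BJ)/def2-SVP misses that at ωB97M-V/def2-TZVP by 6.7 kcal/mol; this step is itself among the 41 steps counted.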